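`C[C:4](CO)=[CH2:3].CC(C)[C:9](=[O:5])[O:2][OH:10]`

What does exchanging the isopropyl group on C9 of the peracid for a 3-cyanophenyl group do to the barrier and the transition state of this oxygen transfer to an alkene?

The structures come first, and the isopropyl member is drawn as `C[C:4](CO)=[CH2:3].CC(C)[C:9](=[O:5])[O:2][OH:10]>>C[C@:4]1(CO)[CH2:3][O:10]1.CC(C)[C:9]([OH:5])=[O:2]`. In the alkene, C4 carries a methyl and a hydroxymethyl group, and C3 is a methylene end. In the peracid, O10 carries H10 and is bonded to O2, while O2 is bonded to the carbonyl carbon C9, which also bears O5. The other member has the same alkene and the peracid `N#Cc1cccc(C(=O)OO)c1`.

As drawn, C3-O10 and C4-O10 form, O10-O2 and O10-H10 break, and H10-O5 forms. C3-C4 and C9-O5 drop to single bonds and O2-C9 rises to a double bond. The varied group is attached to C9, next to O2 and O5, and it carries none of the bonds that form or break.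

The forecaster reasoned that the alkene would be the nucleophile and O10 the electrophile. It reasoned that a pull of electron density out of the carbonyl and the peroxide link would make O10 more electrophilic and weaken O10-O2. The forecaster judged the 3-cyanophenyl group to exert such a pull through its ring and its meta cyano group, and it judged the isopropyl group to be a mild electron donor. The forecaster expected the 3-cyanophenyl member to have the lower barrier, and it expected the effect to travel through the bonds, with no direct contact. The forecaster guessed a figure for the gap as well.

Unless something else is named, barriers are counted from the separated molecules and given in electronic energy, in the gas phase, at ωB97M-V/def2-TZVP//B3LYP-D3(BJ)/def2-SVP. On the order of the two members, the blind forecast that the 3-cyanophenyl member would have the lower barrier holds: the barrier in electronic energy above the separated molecules at ωB97M-V/def2-TZVP//B3LYP-D3(BJ)/def2-SVP in the gas phase for the isopropyl member, 20.1 kcal/mol, is higher than that for the 3-cyanophenyl member, 17.0 kcal/mol. The blind forecast of 2.5 kcal/mol for the gap by which the 3-cyanophenyl member would lie below the other, both barriers taken in electronic energy above the separated molecules at ωB97M-V/def2-TZVP//B3LYP-D3(BJ)/def2-SVP in the gas phase, came out 0.6 kcal/mol too small, which counts as a hit. From one member to the other, the barrier in electronic energy above the separated molecules at ωB97M-V/def2-TZVP//B3LYP-D3(BJ)/def2-SVP in the gas phase of the 3-cyanophenyl member lies 3.1 kcal/mol below that of the isopropyl member.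

Now the transition states, one bond at a time. Bond orders are Wiberg bond orders in the IAO basis, at B3LYP-D3(BJ)/def2-SVP. O2 is the atom next to C9 on the peroxide link, and O10-O2 is the bond to ask about. O10-O2 at the transition state of the 3-cyanophenyl member, 1.81 Å, is shorter than that bond at the transition state of the isopropyl member, 1.85 Å. H10 travels from O10 to O5, the other oxygen on C9. H10-O5 at the transition state of the 3-cyanophenyl member, 1.65 Å, is longer than that bond at the transition state of the isopropyl member, 1.61 Å. Then comes the alkene side, starting at the methylene end. C3-O10 at the transition state of the isopropyl member, 2.02 Å, is shorter than that bond at the transition state of the 3-cyanophenyl member, 2.08 Å. For the remaining comparison of the two saddle points, the two members are about the same in the C4-O10 distance, the O10-H10 distance, the mean share of their change in bond order that the several forming and breaking bonds have made and the synchronicity, all at the transition state.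

Each member can then be read on its own. At the transition state of the isopropyl member, H10-O5 is less advanced than O10-O2, and at the transition state of the isopropyl member, C3-O10 is further along than H10-O5. At the transition state of the 3-cyanophenyl member, H10-O5 is less advanced than O10-O2, and C3-O10 is further along than H10-O5 at the transition state of the 3-cyanophenyl member. On the alkene, C4-O10 at the transition state of the isopropyl member, 2.22 Å, is longer than C3-O10, 2.02 Å, and C4-O10 at the transition state of the 3-cyanophenyl member, 2.24 Å, is longer than C3-O10, 2.08 Å. As for the place on the path, the transition state is early in both members.

At the end of the step, the reaction energy in electronic energy between the separate, relaxed molecules of the two sides at ωB97M-V/def2-TZVP//B3LYP-D3(BJ)/def2-SVP in the gas phase for the 3-cyanophenyl member, -54.9 kcal/mol, is lower than that for the isopropyl member, -53.0 kcal/mol. Back at the barrier, the barrier in electronic energy above the separated molecules at B3LYP-D3(BJ)/def2-SVP in the gas phase for the isopropyl member, 6.6 kcal/mol, is higher than that for the 3-cyanophenyl member, 4.7 kcal/mol.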